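`[Pd+:6]([c:5]1c(/C=C/C(=O)N)ccnc1)(<-[OH:4][B-:1](O)([c:3]1sccc1)O)<-[P:2](c1ccccc1-c1c(OC)cccc1OC)(C1CCCCC1)C1CCCCC1`

On both sides of the step, palladium Pd6 keeps the pyridyl carbon C5, the phosphorus P2 and the hydroxyl oxygen O4, and boron B1 keeps its three oxygens. The drawing gives the whole change: `[Pd+:6]([c:5]1c(/C=C/C(=O)N)ccnc1)(<-[OH:4][B-:1](O)([c:3]1sccc1)O)<-[P:2](c1ccccc1-c1c(OC)cccc1OC)(C1CCCCC1)C1CCCCC1>>[Pd:6]([c:3]1sccc1)(<-[OH:4][B:1](O)O)(<-[P:2](c1ccccc1-c1c(OC)cccc1OC)(C1CCCCC1)C1CCCCC1)[c:5]1c(ccnc1)/C=C/C(N)=O`

The drawing shows a transmetalation from boron to palladium. Pd6 carries dimethoxybiphenylyl dicyclohexylphosphine through P2. OrbMol v2 (a neural network potential) produced both energies and geometries. The pyridine ring at C5 carries an unsaturated amide chain on the neighbouring ring carbon, and the thiophene ring sits on B1 through C3. At the start, B1 holds four bonds and the positive charge is drawn on Pd6. C3 already touches Pd6 at the start, though the drawing shows no bond between the two. In the end drawing, Pd6 holds the two aromatic rings, and B1 has only its three oxygens. Only this step of the coupling was computed, starting from the bound boronate.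

The forecaster took palladium for a cationic centre in a square plane and, with the boronate already anchored through O4 and its ipso carbon already leaning on the metal, concluded that little reorganisation was needed. The thiophene ring was judged electron-rich at the carbon bearing boron, and the anionic boron was thought to make C3 more nucleophilic still, so the electrophilic metal was pictured attacking it readily, as in a substitution at an ipso carbon. A low barrier was therefore forecast, its main cost being strain in the ring of Pd6, O4, B1 and C3, together with the strong hold of P2, which sat opposite the incoming carbon and worked against it. At the transition state, C3 was pictured bridging the two centres, with the bond to palladium almost complete, the bond to boron stretched, and boron starting to flatten. The collapse of charge separation between cationic palladium and anionic boron was judged strongly favourable in the gas phase, with neutral boric acid left weakly held through O4 and a strong bond from metal to carbon replacing the one from boron to carbon. Crowding between the two aromatic groups now side by side was allowed to take back part of that gain, and the forecaster settled on a strongly downhill step.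

Gas-phase electronic energy is meant, counted from the starting minimum, except where stated. The computation shows a barrier of 12.3 kcal/mol in electronic energy. The path was followed from a single initial conformer. The guess for the barrier in electronic energy, 8.0 kcal/mol, turned out 4.3 kcal/mol too low. The potential was built to copy ωB97M-V in def2-TZVPD. The same saddle point carries 11.3 kcal/mol as the free energy of activation at 298 K (low modes after Grimme). The end minimum faces 16.4 kcal/mol in electronic energy for the reverse step. The step ends 4.1 kcal/mol below its start in electronic energy, and the free energy of the step at 298 K comes to -6.0 kcal/mol. The guess of -16.0 kcal/mol for the end minus the start in electronic energy lay 11.9 kcal/mol too low.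

The geometry follows the same path. Around Pd6, C3 faces P2 and O4 faces C5 at the top. The bond Pd6-C3 is completed, and C3-B1 is lost. Pd6-C3 passes from 2.37 Å at the outset to 2.13 Å at the top and to 2.02 Å at the finish. For the forming bond at the transition state the forecast was 2.23 Å, 0.10 Å too long. C3-B1 moves from 1.65 Å at the outset to 1.99 Å at the top. The forecast of 1.85 Å for the breaking bond at the transition state turned out 0.14 Å too short. At the boron end, B1-O4 passes from 1.53 Å at the outset to 1.48 Å at the top and to 1.39 Å at the finish, and at the outset the total of the angles between the oxygens at B1 is 330°, at the top 342°, at the finish 360°. On the metal, Pd6-O4 moves from 2.11 Å at the outset to 2.16 Å at the top, while Pd6-C5 passes from 1.99 Å through 1.99 Å at the top to 1.98 Å. Pd6-P2 stands at 2.38 Å at the top, against 2.28 Å at the outset and 2.45 Å at the finish.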